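The starting structure is `Fc1c(F)c(F)c([C:4]([O:5][CH2:9][CH:6]=[CH2:8])=[CH2:3])c(F)c1F`. Its carbon C4 carries three groups: the pentafluorophenyl ring, the oxygen O5 and, by a double bond, the methylene end C3. On its other side O5 is bonded to C9, the first carbon of an allyl group, which continues through C6 to the methylene end C8. C3 and C8 bear no substituent, and the aryl ring is the only substituent on the atoms C3, C4, O5, C9, C6 and C8. The reaction as drawn is a Claisen rearrangement: `Fc1c(F)c(F)c([C:4]([O:5][CH2:9][CH:6]=[CH2:8])=[CH2:3])c(F)c1F>>Fc1c(F)c(F)c([C:4](=[O:5])[CH2:3][CH2:8][CH:6]=[CH2:9])c(F)c1F`. C3-C8 forms and O5-C9 breaks. C4-O5 rises to a double bond and C3-C4 drops to a single bond, while C9-C6 rises to a double bond and C6-C8 drops to a single bond. The product is the aryl ketone `C=CCCC(=O)c1c(F)c(F)c(F)c(F)c1F`.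

Two paths lead from this reactant to this product, and both make and break the same bonds. On each, the reacting atoms form a ring of six atoms at the transition state. The paths go by the shape of that ring: on the chair path its atoms lie roughly as in the chair form of cyclohexane, on the boat path roughly as in the boat form.

From the structures alone, the chair would be expected to stagger the six atoms. The forecaster reasoned that the boat would eclipse its two halves and that its orbital alignment would be less favourable. The forecaster argued that the pentafluorophenyl group would act alike in both shapes, since it stood at neither terminus. It thought that the methylene ends C3 and C8 would give the chair no penalty and the boat no help. The forecaster expected that the chair path would have the lower barrier and that the gap would stay somewhat short of the largest values for this preference.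

Here the level is ωB97M-V/def2-TZVP//B3LYP-D3(BJ)/def2-SVP in the gas phase, energies are told in electronic energy and a barrier is measured from the reactant at its lowest located minimum, save where something else is named. The blind forecast that the chair path would have the lower barrier holds: the barrier in electronic energy above the reactant at its lowest located minimum at ωB97M-V/def2-TZVP//B3LYP-D3(BJ)/def2-SVP in the gas phase on the chair path, 31.3 kcal/mol, is lower than that on the boat path, 33.9 kcal/mol. On the size of the gap, the blind forecast of 5.0 kcal/mol for the gap by which the chair path would lie below the other, both barriers taken in electronic energy above the reactant at its lowest located minimum at ωB97M-V/def2-TZVP//B3LYP-D3(BJ)/def2-SVP in the gas phase, came out 2.4 kcal/mol too large.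

The next question is how the bonds stand at each saddle point. The bond orders are of Wiberg's kind, in the IAO basis, at B3LYP-D3(BJ)/def2-SVP. The chair saddle point has 2.33 Å for C3-C8 and 1.89 Å for O5-C9 at the chair transition state, and on average the two forming and breaking bonds stand at 40% of their change in bond order. At the chair transition state, O5-C9 is further along than C3-C8, with a synchronicity of 0.77 at the chair transition state. The boat saddle point has 2.40 Å for C3-C8 and 1.96 Å for O5-C9 at the boat transition state, and on average the two forming and breaking bonds stand at 43% of their change in bond order. At the boat transition state, C3-C8 is less advanced than O5-C9, with a synchronicity of 0.68 at the boat transition state. As for the position along the path, the transition state is central in both paths.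

Now the fork itself. The chair path is favoured over the boat path, of the paths computed. The barrier in electronic energy above the reactant at its lowest located minimum at ωB97M-V/def2-TZVP//B3LYP-D3(BJ)/def2-SVP in the gas phase of the chair path lies 2.6 kcal/mol below that of the boat path. For the overall reaction, the reaction energy in electronic energy between the reactant and the product, each at its lowest located minimum at ωB97M-V/def2-TZVP//B3LYP-D3(BJ)/def2-SVP in the gas phase on the boat path, -19.8 kcal/mol, and that on the chair path, -19.4 kcal/mol, are about the same. Two other barriers complete the energies: the barrier in electronic energy above the reactant at its lowest located minimum at B3LYP-D3(BJ)/def2-SVP in the gas phase on the boat path, 27.4 kcal/mol, is higher than that on the chair path, 25.0 kcal/mol.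

What sets the two saddle points apart can be taken one quantity at a time. Taking the progress of the bonds, the mean share of their change in bond order that the two forming and breaking bonds have made at the boat transition state, 43%, and that at the chair transition state, 40%, are about the same. As for synchronicity, the synchronicity at the chair transition state, 0.77, is larger than that at the boat transition state, 0.68. In the geometries, C3-C8 at the boat transition state, 2.40 Å, is longer than that bond at the chair transition state, 2.33 Å, and O5-C9 at the boat transition state, 1.96 Å, is longer than that bond at the chair transition state, 1.89 Å.

Does the O5-C9 distance at the transition state go along with the barrier here?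

In this pair the lower barrier in electronic energy above the reactant at its lowest located minimum at ωB97M-V/def2-TZVP//B3LYP-D3(BJ)/def2-SVP in the gas phase goes with the shorter O5-C9 distance at the transition state.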